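`C[N+:1](=[CH2:7])[CH-:9][C:8](Cl)=[C:5](C)[CH3:3]`

H3-C7 has to be made and H3-C3 has to be broken in `C[N+:1](=[CH2:7])[CH-:9][C:8](Cl)=[C:5](C)[CH3:3]>>C[N:1]([CH3:7])/[CH:9]=[C:8](/Cl)[C:5](C)=[CH2:3]`. The step drawn here, read from left to right, is a [1,6] shift of hydrogen from a methyl group, cis to the dipole on the far carbon of the vinyl group, to the methylene end of a vinyl azomethine ylide, giving an N-methyl-1-aminodiene. The reactant `[CH2:7]=[N+:1](C)[CH-:9][C:8](Cl)=[C:5](C)[CH3:3]` carries a formal positive charge on N1 and a formal negative charge on C9. N1 bears a methyl group, is double-bonded to the methylene carbon C7 and is singly bonded to C9. C9 bears one hydrogen and is joined to C8, which carries the chlorine and is double-bonded to C5. C5 bears a methyl group besides C3, the methyl carbon that holds H3. The product `[CH2:3]=[C:5](C)/[C:8](Cl)=[CH:9]\[N:1](C)[CH3:7]` is drawn without formal charges. In it the former H3 is bonded to C7, now a methyl carbon, and C3 is a terminal methylene carbon. N1-C7 drops to a single bond and C8-C9 rises to a double bond. C5-C8 drops to a single bond and C3-C5 rises to a double bond. N1, a neutral amine nitrogen, bears two methyl groups and the diene chain at C9. A reaction energy is the difference between the reactant and the product, each at its lowest located minimum; the geometries come from B3LYP-D3(BJ)/def2-SVP and stay the same at both levels; all energies are electronic energies in the gas phase. From M06-2X/def2-TZVP to ωB97M-V/def2-TZVP this step's reaction energy goes from -22.2 kcal/mol to -23.8 kcal/mol; that is a shift of -1.6 kcal/mol. Among the 127 steps counted for this class, the same change of level shifts the reaction energy by -1.7 kcal/mol in the median, by -2.6 kcal/mol to -1.0 kcal/mol in eight of ten; this step is among those counted and lies inside that span. On a further step of the class, its reaction energy at M06-2X/def2-TZVP less 1.7 kcal/mol stands for the one at ωB97M-V/def2-TZVP; 0.9 kcal/mol is the margin, as far as that span reaches from the median; such a margin covers the move from one level to the other and says nothing of the error left at the second; in this class the margin exceeds half of the median shift (0.9 kcal/mol against 1.7 kcal/mol): eight of ten counted steps shift the same way, by anything from -2.6 kcal/mol to -1.0 kcal/mol, so the rule gives the direction rather than the size. On this step: -22.2 kcal/mol less 1.7 kcal/mol gives -23.9 kcal/mol, where ωB97M-V/def2-TZVP gives -23.8 kcal/mol; the two values lie 0.1 kcal/mol apart, inside the margin; the rule aside, 1.6 kcal/mol separates the value at M06-2X/def2-TZVP from the value at ωB97M-V/def2-TZVP.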